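Question: for the fragmentation `O=C(O)[C:6]([C:5](=[O:2])[N:1](O)[CH3:8])=[CH2:4]>>O[N:1]=[CH2:8].O=C(O)[C:6](=[C:5]=[O:2])[CH3:4]`, follow the path from the reactant end to the product end and say where the transition state lies, what the barrier is, and how the two bonds to the migrating hydrogen change along the path.

Start at the reactant end, with every bond still as drawn. The reactant `O=C(O)[C:6]([C:5](=[O:2])[N:1](O)[CH3:8])=[CH2:4]` is an amide. Its carbonyl carbon C5 carries the oxygen O2, the nitrogen N1 and the alkene carbon C6. C6 bears a carboxylic acid group and is doubly bonded to the terminal methylene carbon C4. The nitrogen N1 carries a hydroxyl group and a methyl group, whose carbon is C8 and one of whose hydrogens is H8.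

The products are `O[N:1]=[CH2:8]` and `O=C(O)[C:6](=[C:5]=[O:2])[CH3:4]`. Reading one side against the other gives the list of changes. The hydrogen H8 moves from one carbon to another: C8-H8 breaks and C4-H8 forms. The amide link N1-C5 breaks, which separates the two fragments. In the nitrogen fragment, C8-N1 rises to a double bond. In the carbon fragment, C5-C6 rises to a double bond, while C6-C4 drops to a single bond and C4 ends as a methyl carbon. The atoms H8, C8, N1, C5, C6 and C4 are the ones that carry these changes, and at the transition state the reacting atoms form a ring of six atoms.

Three things are open. Where on the path does the transition state lie? How high is it? Does H8 leave C8 and arrive at C4 in one motion or in two?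

Two conventions are needed for the numbers. For the energies, the level is B3LYP-D3(BJ)/def2-SVP in the gas phase and the energies are given in electronic energy, unless something else is named; a barrier is counted from the minimum at the reactant end of the path. For the bonds, by bond order is meant the Wiberg bond order in the IAO basis, by charge the IAO charge.

The place to look at the start of the stretch is the gap between H8 and C4, next to the two bonds that are to be cut. In the calculation, 1% into the stretch of the path in which the bonds change, the electronic energy at B3LYP-D3(BJ)/def2-SVP in the gas phase stands at 15.9 kcal/mol above the minimum at the reactant end of the path; C4-H8 is 2.76 Å long (bond order 0.00), C8-H8 is 1.10 Å long (0.94), N1-C5 is 1.41 Å long (1.07).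

The next thing to ask is where the top of the path is. On the computed path, the transition state lies at 58% of the stretch of the path in which the bonds change. At that place the three bonds can be read side by side: 58% into the stretch of the path in which the bonds change, the electronic energy at B3LYP-D3(BJ)/def2-SVP in the gas phase stands at 54.5 kcal/mol above the minimum at the reactant end of the path; C4-H8 is 1.30 Å long (bond order 0.55), C8-H8 is 1.45 Å long (0.38), N1-C5 is 1.60 Å long (0.74).

As for the two bonds to hydrogen, along the path C8-H8 and C4-H8 change together.

Beyond the top, the bond to watch is the amide link, set beside the position of H8 between its two carbons. There, 75% into the stretch of the path in which the bonds change, the electronic energy at B3LYP-D3(BJ)/def2-SVP in the gas phase stands at 40.5 kcal/mol above the minimum at the reactant end of the path; C4-H8 is 1.11 Å long (bond order 0.92), C8-H8 is 2.12 Å long (0.03), N1-C5 is 1.80 Å long (0.44).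

What remains is the height. The top of the path corresponds to a 54.5 kcal/mol barrier in electronic energy above the minimum at the reactant end of the path at B3LYP-D3(BJ)/def2-SVP in the gas phase. On the same geometries, the second level yields a 60.1 kcal/mol barrier in electronic energy above the minimum at the reactant end of the path at ωB97M-V/def2-TZVP//B3LYP-D3(BJ)/def2-SVP in the gas phase.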